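`FC(F)[C:5]([CH:6]=[C:10]=[O:8])=[O:4].[CH:3]#[CH:1]`

Two bonds have to be made in this step, O4-C3 and C10-C1, and none of the bonds drawn has to break outright. The reaction as drawn runs `FC(F)[C:5]([CH:6]=[C:10]=[O:8])=[O:4].[CH:3]#[CH:1]>>FC(F)[c:5]1[cH:6][c:10](=[O:8])[cH:1][cH:3][o:4]1`. As drawn, from left to right, this step is a [4+2] cycloaddition of an alpha-oxoketene with an alkyne to a 4H-pyran-4-one.

Take the left-hand partner atom by atom. C5 carries the difluoromethyl group, is double-bonded to the oxygen O4 and is single-bonded to C6. C6 bears one hydrogen and is double-bonded to C10, and C10 is double-bonded to O8. That gives a chain of atoms O4, C5, C6, C10, with O8 hanging off C10. The other partner is the plain alkyne: C3 and C1, joined by a triple bond, with one hydrogen on each.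

Now the bookkeeping on the product side. O4 ends up bonded to C3 and C10 to C1, so the alkyne carbons bridge the two ends of the chain. The drawn product has a six-membered ring. Going round it, the atoms run O4, C5, C6, C10, C1, C3. O8 stays outside that ring on C10, and the difluoromethyl group stays on C5.

To follow the shifts inside the chain a yardstick is needed: by bond order is meant the Wiberg bond order in the IAO basis. In the ring written with localised double bonds, O4-C5 drops to a single bond, C5-C6 rises to a double bond, C6-C10 drops to a single bond, and C3-C1 drops to a double bond.

Now the path, from the reactant end. What follows is electronic energy at B3LYP-D3(BJ)/def2-SVP in the gas phase wherever nothing else is named, with each barrier counted from the complex of the two partners. The path runs in one stage. Look at the atom pairs O4 with C3 and C10 with C1: at 2% of the stretch of the path in which the bonds change the electronic energy at B3LYP-D3(BJ)/def2-SVP in the gas phase is 12.1 kcal/mol above the complex of the two partners, with O4-C3 at 2.41 Å (bond order 0.05), C10-C1 at 2.46 Å (0.08).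

Where does the transition state lie? The transition state lies at 32% of the stretch of the path in which the bonds change. How high is the climb to it? The calculation gives a barrier of 18.8 kcal/mol in electronic energy above the complex of the two partners at B3LYP-D3(BJ)/def2-SVP in the gas phase. Beside that stands a barrier of 24.8 kcal/mol in electronic energy above the complex of the two partners at ωB97M-V/def2-TZVP//B3LYP-D3(BJ)/def2-SVP in the gas phase. How far have the bond changes come at that transition state? Judged by how far the bond changes have come at the transition state, 24% on average (under 40% early, over 60% late), the transition state is early; the per cent of the stretch says where it lies on the way, which is another measure.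

Then come O4-C3 and C10-C1 once more: at 77% of the stretch of the path in which the bonds change the electronic energy at B3LYP-D3(BJ)/def2-SVP in the gas phase is 18.3 kcal/mol below the complex of the two partners, with O4-C3 at 1.75 Å (bond order 0.80), C10-C1 at 1.60 Å (0.92). At 77% of that stretch the path is not yet at its end: the energy there lies 40.4 kcal/mol above the minimum at the product end of the path. The step has a reaction energy in electronic energy between the minima at the two ends of the path at B3LYP-D3(BJ)/def2-SVP in the gas phase that comes to -58.7 kcal/mol.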